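I am looking at `C[C@H:7]1[C:8](=O)[O:6]N[C:9]1=O>>C[CH:7]=[C:8]=O.O=[C:9]1N[O:6]1`: what has to happen to its bonds, and how far apart do its barriers lie at two levels of calculation?

The bond to make is C9-O6, and the bonds to break are C7-C9 and C8-O6. The steps of one class all share one pattern of changing bonds between the same elements; in this step a carbon-oxygen bond forms, a carbon-carbon bond breaks, a carbon-oxygen bond breaks and a carbon-carbon single bond becomes a double bond; the members are steps that start from one molecule, taken from two public data sets and computed anew. The class takes in which changing bonds share an atom and leaves out all else in a structure; in size the members go up to 10 non-hydrogen atoms.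

Start with the reactant, `C[C@@H:7]1[C:9](=O)N[O:6][C:8]1=O`. It is a five-membered ring of C7, C8, O6, a nitrogen carrying one hydrogen, and C9. C7 is a stereocentre: it carries a methyl group and one hydrogen, and it stands between the two carbonyl carbons of the ring. C8 carries a carbonyl oxygen and is joined to O6, as in a cyclic ester. C9 carries the other carbonyl oxygen and is joined to the nitrogen, as in a cyclic amide. O6 is bonded to that same nitrogen.

At the saddle point the reacting atoms C7, C8, O6 and C9 form a ring of four atoms. C7-C8 rises to a double bond. That gives methylketene, `C[CH:7]=[C:8]=O`, where C8 bears two double bonds. The other product, `O=[C:9]1N[O:6]1`, holds a new three-membered ring of C9, the nitrogen and O6, closed by C9-O6.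

Counted from the minimum at the reactant end of the path: electronic energies, gas phase, geometries from B3LYP-D3(BJ)/def2-SVP throughout. This step's barrier reads 89.4 kcal/mol at M06-2X/def2-TZVP and 90.0 kcal/mol at ωB97M-V/def2-TZVP, a move by +0.6 kcal/mol. Among the 343 steps of its class computed alike the median move is -2.2 kcal/mol; between -3.1 kcal/mol and -0.5 kcal/mol lie eight of ten: this step lies over the upper end of that span. Take the barrier at M06-2X/def2-TZVP of a next step computed alike and add the median of its class; the barrier at ωB97M-V/def2-TZVP should lie within 1.7 kcal/mol of that: it held in eight of ten or more of these steps. With nothing added this step's barriers at M06-2X/def2-TZVP and at ωB97M-V/def2-TZVP lie 0.6 kcal/mol apart; the class's median added gives a sum of 87.2 kcal/mol, 2.8 kcal/mol away: outside the allowance; on this step the median added makes the miss larger, not smaller. The 343 steps counted include this step.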